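`CC(=O)[N-:6][N+:2](C)=[CH2:1].C[C:4]#[CH:8]>>CC(=O)[N:6]1[N:2](C)[CH2:1][CH:8]=[C:4]1C`

`CC(=O)[N-:6][N+:2](C)=[CH2:1].Br[C:4]#[CH:8]>>CC(=O)[N:6]1[N:2](C)[CH2:1][CH:8]=[C:4]1Br`

Taken from left to right as drawn, the one reaction is a 1,3-dipolar cycloaddition of an azomethine imine to an alkyne and so is the other.

The single change between the two drawings sits on C4: the methyl member has a methyl group there, the bromo member a bromine atom. On the left-hand side of each reaction stand two separate molecules. One is the azomethine imine, an open chain in which N6 carries an acetyl group and a negative formal charge, while N2 carries a methyl group and a positive formal charge and is double-bonded to the methylene carbon C1. The other is the alkyne, with C4 triple-bonded to C8 and a hydrogen on C8. On the right-hand side of each stands one neutral molecule with a five-membered ring. For both members the right-hand side has two bonds that the left-hand side lacks, C1-C8 and N6-C4, and these close the ring. C1-N2 drops to a single bond, C8-C4 drops from a triple to a double bond, and the formal charges on N2 and N6 are gone. The changed group stands directly on C4, an atom whose bonds change, on both sides: at the end of the triple bond on the left, and on the ring carbon bonded to N6 and double-bonded to C8 on the right.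

The level B3LYP-D3(BJ)/def2-SVP and electronic energy are common to the four reaction energies; one definition serves both members: right-hand side less left-hand side, taken between the separate, relaxed molecules of the two sides; lower means further towards the negative; at 1.0 kcal/mol or less apart, two reaction energies are too close to call; reactants and products keep their gas-phase structures, and the solvent model is applied to these in a single-point calculation.

The methyl member has a reaction energy of -64.1 kcal/mol in the gas phase, the bromo member one of -62.7 kcal/mol, so that the methyl member lies 1.4 kcal/mol lower.

In a conductor-like polarizable continuum model of toluene the reaction energy of the methyl member is -61.0 kcal/mol and that of the bromo member -60.9 kcal/mol; with a difference of 0.1 kcal/mol no lower member is named.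

The bromo member's reaction energy less the methyl member's equals the energy of an exchange on paper, in which the bromo member's reaction runs forwards and the methyl member's backwards.

The step from the gas phase to the conductor-like model of toluene changes the reaction energy of the methyl member by +3.1 kcal/mol and that of the bromo member by +1.8 kcal/mol; the difference between the two changes by 1.3 kcal/mol, from +1.4 kcal/mol to +0.1 kcal/mol.

For 79 pairs from 92 reactions of the class, by size, reaction energies shift by 2.9 kcal/mol in the median and differences change by 0.4 kcal/mol; eight in ten differences change by no more than 1.0 kcal/mol; ranking is possible in the gas phase for 55 pairs: in the conductor-like model of toluene the ranking comes out the same in 54, opposite in none, too close to call in 1; this pair was itself counted.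

For one more pair from the class, no correction is applied: the difference in the gas phase is taken over in the conductor-like model of toluene, and eight times out of ten that misses by 1.0 kcal/mol or less; in 54 of the 55 ranked pairs the lower member stays the same; for a single reaction energy the median shift is 2.9 kcal/mol, two times the difference's 0.4 kcal/mol or more; the 1.0 kcal/mol reflects how the differences scatter, not how accurate the continuum model is.

The rule, applied to this pair, misses by 1.3 kcal/mol, outside the 1.0 kcal/mol allowed; and a ranking is possible in the gas phase (the methyl member lower) but not in the conductor-like model of toluene.

How often such an estimate holds was counted on some computed cases of the class; for further cases it may hold less often.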